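`CC(=O)[N-:4][N+:9](C)=[CH2:3].N#CC[CH:5]=[CH2:2]`

The labelled atoms C2, C3, N4, C5 and N9 carry every bond that has to be made or broken in `CC(=O)[N-:4][N+:9](C)=[CH2:3].N#CC[CH:5]=[CH2:2]>>CC(=O)[N:4]1[N:9](C)[CH2:3][CH2:2][C@@H:5]1CC#N`. The step drawn here, read from left to right, is a 1,3-dipolar cycloaddition of an azomethine imine to an alkene.

The azomethine imine is `[CH2:3]=[N+:9](C)[N-:4]C(C)=O`. Its reacting chain runs through three atoms: the methylene carbon C3, the nitrogen N9 and the nitrogen N4. C3 is joined to N9 by a double bond, and N9 carries the formal positive charge and a methyl group. N4, joined to N9 by a single bond, carries the formal negative charge and an acetyl group. The alkene is `[CH2:2]=[CH:5]CC#N`. Its carbon C2 is an unsubstituted methylene end with two hydrogens, and its carbon C5 bears one hydrogen and the cyanomethyl group. The cyano group and the acetyl carbonyl are drawn unchanged on both sides of the arrow, and so is the nitrogen-nitrogen single bond.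

Two bonds form. The new bond C3-C2 joins the methylene carbon of the azomethine imine to the methylene end of the alkene, and the new bond N4-C5 joins the acetyl-bearing nitrogen to the substituted alkene carbon. The double bond C3-N9 drops to a single bond, and the double bond C2-C5 drops to a single bond.

The product, `CC(=O)[N:4]1[C@@H:5](CC#N)[CH2:2][CH2:3][N:9]1C`, is neutral and holds a new five-membered ring of N4, N9, C3, C2 and C5. In that ring, N4 keeps its acetyl group, N9 keeps its methyl group, and C5 is drawn as a stereocentre bearing the cyanomethyl group.

Barriers from the separated molecules, in electronic energy, in the gas phase, on geometries optimised at B3LYP-D3(BJ)/def2-SVP. Between B3LYP-D3(BJ)/def2-SVP and ωB97M-V/def2-TZVP this step's barrier moves by +5.8 kcal/mol: from 3.2 kcal/mol to 9.0 kcal/mol. Over 95 steps of the class, computed alike, that change has a median of +5.7 kcal/mol; its middle eight tenths run from +5.0 kcal/mol to +7.1 kcal/mol: this step lies inside that span. Add the class's median to a barrier at B3LYP-D3(BJ)/def2-SVP: in eight of ten or more of these steps the sum lay within 1.4 kcal/mol of the barrier at ωB97M-V/def2-TZVP; on a next step of the class allow for as much. For this step the sum is 8.9 kcal/mol and the barrier at ωB97M-V/def2-TZVP 9.0 kcal/mol: 0.1 kcal/mol apart, within the allowance.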